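`O=[N+]([O-])[C:10]1=[CH:6]CCC1.C[C:1](=[O:4])[O:2][OH:3]>>O=[N+]([O-])[C@:10]12CCC[C@H:6]1[O:3]2.C[C:1]([OH:4])=[O:2]`

`FC(F)(F)[C:10]1=[CH:6]CCC1.C[C:1](=[O:4])[O:2][OH:3]>>FC(F)(F)[C@:10]12CCC[C@H:6]1[O:3]2.C[C:1]([OH:4])=[O:2]`

The two reactions drawn here belong to one class: read from left to right, each is an epoxidation of an alkene by a peracid (the Prilezhaev reaction).

The single change: C10 carries a nitro group in the nitro member and a trifluoromethyl group in the trifluoromethyl member, and the rest of the two drawings is identical. So the varied group sits directly on a reacting atom: C10 is one end of the alkene and gains a bond to oxygen. Its alkene neighbour C6 carries a hydrogen and no substituent. Each alkene is a substituted cyclopentene, a ring of five carbons. The oxidant in both members is peracetic acid, and its atoms are worth keeping straight: C1 holds the carbonyl oxygen O4 and the peroxy chain O2-O3, with H3 on O3.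

Bond changes, same for both members: O3 forms new bonds to C10 and to C6, while the O3-O2 and O3-H3 bonds break. H3 forms a new bond to O4. C10-C6 drops to a single bond, O2-C1 rises to a double bond, and C1-O4 drops to a single bond. Products in each member: an epoxide fused to the five-membered ring, with O3 bridging C10 and C6 and the varied group still on C10, plus acetic acid.

The geometries come from B3LYP-D3(BJ)/def2-SVP for both levels; the two barriers have one kind of zero: the separated molecules; the kind of energy and the medium stay the same throughout: electronic energy, in the gas phase; gaps of 1.0 kcal/mol or less are left uncalled.

At M06-2X/def2-TZVP the barrier is 30.7 kcal/mol for the nitro member and 28.8 kcal/mol for the trifluoromethyl member; the gap is 1.9 kcal/mol, and the lower barrier is the trifluoromethyl member's.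

At ωB97M-V/def2-TZVP one finds a barrier of 26.5 kcal/mol for the nitro member and of 24.4 kcal/mol for the trifluoromethyl member; the trifluoromethyl member's is the lower by 2.1 kcal/mol.

From M06-2X/def2-TZVP to ωB97M-V/def2-TZVP the nitro member's barrier moves by -4.2 kcal/mol and the trifluoromethyl member's by -4.4 kcal/mol; the trifluoromethyl member's barrier less the nitro member's makes a gap of -1.9 kcal/mol before the change and of -2.1 kcal/mol after, a move of 0.2 kcal/mol.

Over 570 counted pairs, made of 412 reactions of this class, a barrier's move has a median size of 4.1 kcal/mol, a gap's move one of 0.2 kcal/mol, and eight of ten gaps move by no more than 0.5 kcal/mol; 443 of the pairs have a gap that is called at M06-2X/def2-TZVP: at ωB97M-V/def2-TZVP the order is kept in 422 of these, turned round in none and too close to call in 21; this pair is one of those counted.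

For a further pair of this class, carry the gap over from M06-2X/def2-TZVP to ωB97M-V/def2-TZVP unchanged and allow 0.5 kcal/mol, which covers eight cases of ten; against a gap's 0.2 kcal/mol, a barrier's own median move is 4.1 kcal/mol: twice as much or more; what is counted is how the change of level carries through a pair, not the error of either level.

Worked on this pair: a move of 0.2 kcal/mol, within the 0.5 kcal/mol that eight of ten keep; the pair's order holds: the trifluoromethyl member has the lower barrier at M06-2X/def2-TZVP and at ωB97M-V/def2-TZVP.

How often such an estimate holds was counted on some computed cases of the class; for further cases it may hold less often.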